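Every bond stays in place across this step, and the lactone ring with its fused benzene ring, its stereocentre and the thione on the triazole ring all come through unchanged: `O=C1O[C@@H]([CH2:8][n:6]2c(=S)[nH][n:9][c:4]2-[c:7]2[cH:1]ccc[c:3]2-[c:5]2ccccc2)c2ccccc21`. What happens here is a rotation around the bond that joins two aromatic rings, through the flat form. We take C4-C7 as our axis: C4 sits in the five-membered triazole ring, between N6 and N9, and C7 belongs to a benzene ring. The neural network potential OrbMol v2 gave both energies and geometries. Now we sketch what flanks that bond on the board. Next to the axis, N9 is bare, N6 bears a methylene carbon, C1 bears a hydrogen and C3 bears an aryl ring. That aryl ring is a phenyl group, joined to C3 through C5, and the methylene carbon carries H8 and links N6 to the stereocentre of the lactone. H1 is the hydrogen we have just placed on C1. Going through the plane brings N6 past C1 and N9 past C3.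

The drawing gives us the connections and leaves the motion open, and we put our questions beside it. How far do the ring planes turn on the way through? Which contact is tightest on each edge at the top? Does the axis bond itself respond, and do the angles at C4 give way? What does the climb cost, and where does the finish sit against the start?

We begin with the shape. The angle between the two ring planes goes from about 60° at the outset to 10° at the top and to about 85° at the finish. The torsion N6-C4-C7-C3 is -166° at the top. Where N6 passes C1, the nearest approach is H8···H1 at 1.90 Å. On the edge where N9 faces C3, the closest contact at the top is N9···C5 at 2.70 Å. Here C5 is the first atom of the phenyl group, which stays bonded to C3 throughout. A second flat form, N6 beside C3, was left out. We turn next to the axis and its neighbouring angle. At the top C4-C7 measures 1.49 Å; it is 1.48 Å at the outset and 1.48 Å at the finish. The angle N9-C4-C7 reads 121° at the top, against 126° at the outset and 124° at the finish.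

Then we move to the energy column of the board. The potential was built to copy ωB97M-V with def2-TZVPD. All the energies we write down come from that same calculation. Counting starts at the starting minimum, with gas-phase electronic energy, unless noted. The climb to the top costs a 10.4 kcal/mol barrier in electronic energy. One initial conformer stands behind the barrier. From the finish, the molecule faces a return barrier of 9.4 kcal/mol in electronic energy. The end lies 1.0 kcal/mol above the start in electronic energy. We add the thermal terms and write down a free energy barrier of 10.3 kcal/mol at 298 K (Grimme's treatment of low modes). In free energy at 298 K, end minus start is 0.3 kcal/mol.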